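`COC(=O)[c:4]1c(=O)o[cH:3][cH:5][cH:9]1.c1coc([CH:8]=[CH2:1])c1`

The ester group sits on C4, next to the ring carbonyl carbon. The ring oxygen sits on C3, a furan ring sits on C8, and C1 is a methylene end. The reaction as drawn is `COC(=O)[c:4]1c(=O)o[cH:3][cH:5][cH:9]1.c1coc([CH:8]=[CH2:1])c1>>COC(=O)[C@@:4]12C(=O)O[C@@H:3]([CH:5]=[CH:9]1)[C@H:8](c1ccco1)[CH2:1]2`. As drawn, from left to right, this step is a Diels-Alder reaction of a 2-pyrone with an alkene.

What are the two molecules on the left? One is the pyrone, a six-membered ring of five carbons and one oxygen. The ring carbonyl carbon stands between that oxygen and C4, and the ring runs from the oxygen through C3, C5 and C9 back to C4. Each of C3, C5 and C9 carries one hydrogen. The other molecule is a furan ring with a vinyl group: C8 is the vinyl carbon attached to the furan ring, and C1 is the terminal carbon with two hydrogens.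

What stands on the right? It is one molecule, a bridged bicyclic lactone. C4 and C3 are its bridgeheads, joined by three bridges of two atoms each: C9 with C5, C1 with C8, and the carbonyl carbon with the ring oxygen.

Which bonds are new? Two bonds form, C4-C1 and C3-C8. C4 now has four carbon neighbours and no hydrogen. C8 carries the furan ring, a hydrogen, C1 and C3.

Which bonds change their order? No bond breaks. C4-C9 drops to a single bond, C5-C3 drops to a single bond, and C1-C8 drops to a single bond. C9-C5 rises to a double bond. The product is drawn with set configurations at C4, C3 and C8.

Reaction energies are differences between the separate, relaxed molecules of the two sides; only the level of the energy changes: the geometries are those of B3LYP-D3(BJ)/def2-SVP; all energies are electronic energies in the gas phase. This step's reaction energy is -21.6 kcal/mol at B3LYP-D3(BJ)/def2-SVP and -28.9 kcal/mol at ωB97M-V/def2-TZVP; the shift is -7.3 kcal/mol. Within the class, over 317 counted steps, shifts run from -6.4 kcal/mol to -4.2 kcal/mol in eight cases of ten, with a median of -5.2 kcal/mol; among those counted, this step lies under that span. On a further step of the class, take 5.2 kcal/mol off its reaction energy at B3LYP-D3(BJ)/def2-SVP to estimate the one at ωB97M-V/def2-TZVP, give or take 1.2 kcal/mol (how far the span above reaches from its median); that margin is on the change of level alone. Applied to this step, the rule turns -21.6 kcal/mol into -26.8 kcal/mol (less 5.2 kcal/mol); at ωB97M-V/def2-TZVP the calculation gives -28.9 kcal/mol, 2.1 kcal/mol away, outside the margin.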